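Reacting atoms first, as drawn in `Fc1ccc([N:5]=[N+:4]=[N-:3])cc1.C[C:8]1=[CH:9]C1>>C[C@:8]12C[C@H:9]1[N:3]=[N:4][N:5]2c1ccc(F)cc1`: N5 of the azide carries a phenyl ring with a fluorine para to it, C8 of the alkene carries a methyl group, and C9 carries one hydrogen.

The step drawn here, read from left to right, is a 1,3-dipolar cycloaddition of an azide to an alkene.

Left side, two molecules. The azide `[N-:3]=[N+:4]=[N:5]c1ccc(F)cc1` is a chain of three nitrogens, N5, N4 and N3, attached to the aryl ring through N5, with a formal plus charge on N4 and a formal minus charge on N3. The alkene `C[C:8]1=[CH:9]C1` is methylcyclopropene: a three-membered ring of C8, C9 and one methylene carbon, with the C8-C9 double bond inside the ring.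

Right side, one molecule, `C[C@:8]12C[C@H:9]1[N:3]=[N:4][N:5]2c1ccc(F)cc1`, with no formal charges. Two bonds are new: N5-C8 and N3-C9. C8-C9 drops to a single bond, and so does N5-N4. A five-membered ring of N5, N4, N3, C9 and C8 now shares the C8-C9 edge with the three-membered ring. Both C8 and C9 are ring-fusion atoms and stereocentres as drawn, with the methyl group on C8 and the hydrogen on C9. N5 has three neighbours, the aryl carbon, N4 and C8; N3 has two, N4 and C9.

The comparison is of electronic energies in the gas phase; a reaction energy is the difference between the separate, relaxed molecules of the two sides; the geometries come from B3LYP-D3(BJ)/def2-SVP and stay the same at both levels. This step's reaction energy is -51.1 kcal/mol at B3LYP-D3(BJ)/def2-SVP and -44.8 kcal/mol at B3LYP-D3(BJ)/def2-TZVP: the reaction energy shifts by +6.3 kcal/mol. For this class (636 counted steps), the shift has a median of +6.8 kcal/mol, eight of ten from +6.1 kcal/mol to +8.1 kcal/mol; among those counted, this step lies inside that span. As to a further step of the class, add 6.8 kcal/mol to its reaction energy at B3LYP-D3(BJ)/def2-SVP to estimate the one at B3LYP-D3(BJ)/def2-TZVP, give or take 1.3 kcal/mol (how far the span above reaches from its median); that margin is on the change of level alone. Applied to this step, the rule turns -51.1 kcal/mol into -44.3 kcal/mol (plus 6.8 kcal/mol), where B3LYP-D3(BJ)/def2-TZVP gives -44.8 kcal/mol, a gap of 0.5 kcal/mol, inside the margin.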